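Start with what is drawn. One partner is the nitrone `CC(=O)/[CH:5]=[N+:4](/C)[O-:9]`: C5 carries an acetyl group and a hydrogen and is double-bonded to N4, N4 carries a methyl group and the formal positive charge, and O9 on N4 carries the formal negative charge. The other partner is the terminal alkyne `COCC[C:7]#[CH:2]`: C2 carries a hydrogen, and C7 carries a methoxyethyl chain.

What has to be known first is which end meets which. The nitrone offers C5 and O9, the triple bond offers C2 and C7, and that allows two pairings. In the path called substituted carbon at oxygen, `CC(=O)/[CH:5]=[N+:4](/C)[O-:9].COCC[C:7]#[CH:2]>>COCC[C:7]1=[CH:2][C@H:5](C(C)=O)[N:4](C)[O:9]1`, C5-C2 and O9-C7 form. In the path called substituted carbon at carbon, `CC(=O)/[CH:5]=[N+:4](/C)[O-:9].COCC[C:7]#[CH:2]>>COCC[C:7]1=[CH:2][O:9][N:4](C)[C@@H:5]1C(C)=O`, C5-C7 and O9-C2 form. Either way two bonds form and a ring of five atoms closes. In both drawn products C5-N4 drops to a single bond and C2-C7 drops to a double bond.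

Can the drawings alone decide between the two? The forecaster reasoned that the acetyl group would pull electron density out of the nitrone. It reasoned that the methoxyethyl chain would leave the triple bond modestly rich in electrons, with the filled orbital weighted toward C2. The decisive overlap should then join the empty orbital at C5 to the filled orbital at C2. The forecaster argued that C5-C2 would then be the bond to form, with O9 closing onto C7. The forecaster thought that bonding C7 to C5 would bring the chain and the acetyl group up against each other across the new bond. The forecaster expected that the substituted carbon at oxygen path would have the lower barrier. The forecaster judged that the chain would donate only weakly, and it guessed a size for the gap on that account.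

Here the level is ωB97M-V/def2-TZVP//B3LYP-D3(BJ)/def2-SVP in the gas phase, energies are told in electronic energy and a barrier is measured from the separated molecules, save where something else is named. Now the order of the barriers. The blind forecast that the substituted carbon at oxygen path would have the lower barrier holds: the barrier in electronic energy above the separated molecules at ωB97M-V/def2-TZVP//B3LYP-D3(BJ)/def2-SVP in the gas phase on the substituted carbon at carbon path, 13.3 kcal/mol, is higher than that on the substituted carbon at oxygen path, 11.2 kcal/mol. On the size of the gap, the blind forecast of 2.5 kcal/mol for the gap by which the substituted carbon at oxygen path would lie below the other, both barriers taken in electronic energy above the separated molecules at ωB97M-V/def2-TZVP//B3LYP-D3(BJ)/def2-SVP in the gas phase, came out 0.4 kcal/mol too large, which counts as a hit. Set directly side by side, the barrier in electronic energy above the separated molecules at ωB97M-V/def2-TZVP//B3LYP-D3(BJ)/def2-SVP in the gas phase of the substituted carbon at oxygen path lies 2.1 kcal/mol below that of the substituted carbon at carbon path, and the substituted carbon at oxygen path is favoured over the substituted carbon at carbon path, of the paths computed.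

What has to be known next is what separates the two transition states. At both of them the reacting atoms form a ring of five atoms, and the carbonyl group on C5 is s-trans. By bond order is meant the Wiberg bond order in the IAO basis, at B3LYP-D3(BJ)/def2-SVP. With that measure in hand, ask how far each new bond has come. On one side, C5-C2 has made 35% of its change in bond order at the transition state of the substituted carbon at oxygen path, and O9-C7 has made 29% of its change in bond order. On the other side, C5-C7 has made 32% of its change in bond order at the transition state of the substituted carbon at carbon path, and O9-C2 has made 34% of its change in bond order. At the transition state of the substituted carbon at carbon path, O9-C2 and C5-C7 are about equally far along.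

Do the two transition states differ in overall progress? The mean share of their change in bond order that the two forming bonds have made at the transition state of the substituted carbon at carbon path, 33%, and that at the transition state of the substituted carbon at oxygen path, 32%, are about the same. Where on the way do they stand? The transition state is early in both paths. A further measure remains, the synchronicity. The synchronicity at the transition state of the substituted carbon at carbon path, 0.97, is larger than that at the transition state of the substituted carbon at oxygen path, 0.91.

How much of all this hangs on the level? The geometry's own level offers a check. The barrier in electronic energy above the separated molecules at B3LYP-D3(BJ)/def2-SVP in the gas phase on the substituted carbon at oxygen path, 5.9 kcal/mol, is lower than that on the substituted carbon at carbon path, 8.8 kcal/mol. And how do the two products stand against the separate molecules? The reaction energy in electronic energy between the separate, relaxed molecules of the two sides at ωB97M-V/def2-TZVP//B3LYP-D3(BJ)/def2-SVP in the gas phase on the substituted carbon at carbon path, -50.8 kcal/mol, is higher than that on the substituted carbon at oxygen path, -52.4 kcal/mol.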